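On the board we have two molecules, and together they give a bicyclic ether: `Cl[C:6]1=[CH:8]C[CH:3]=[CH:2]1.FC(F)(F)[CH:5]=[O:9]>>FC(F)(F)[C@H:5]1[C@H:3]2C[C@H:8]([C:6](Cl)=[CH:2]2)[O:9]1`. One is a five-membered carbocycle with two ring double bonds, a chlorine on one of them and a single methylene group. The other is an aldehyde carrying a trifluoromethyl group. Two bonds form, C3-C5 and C8-O9. Partner A is `Cl[C:6]1=[CH:8]C[CH:3]=[CH:2]1`, which bears C2, C3, C6 and C8, and partner B is `[O:9]=[CH:5]C(F)(F)F`, which bears C5 and O9. In the calculation the reactant end of the path is one complex in which the two partners lie side by side.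

Reactant end of the path, transition state, product end: in that order, the Wiberg orders (IAO basis, at B3LYP-D3(BJ)/def2-SVP) of the bonds that change: C3-C5 0.01, 0.50, 0.95; C8-O9 0.00, 0.30, 0.91; C2-C6 1.11, 1.41, 1.83; C3-C2 1.78, 1.33, 1.00; C6-C8 1.75, 1.40, 0.98; C5-O9 1.95, 1.44, 0.97.

C3-C5 joins an unsubstituted diene end to the carbonyl carbon, and C8-O9 joins the other diene end, next to the chlorine-bearing carbon C6, to the carbonyl oxygen. For these two, among the bonds that form or break the one furthest along at the transition state is C3-C5, which forms, at 52% of its change in bond order; the one least far along is C8-O9, which forms, at 33%. The reacting atoms close a ring of six atoms at the exo transition state.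

Again reactant end, transition state, product end of the path: the labelled atoms' IAO charges, at B3LYP-D3(BJ)/def2-SVP, in e: C3 -0.13, -0.13, -0.12; C2 -0.17, -0.10, -0.17; C6 -0.03, -0.03, -0.04; C8 -0.16, -0.01, 0.08; C5 0.22, 0.10, 0.04; O9 -0.33, -0.46, -0.40.

O9 and C5 are the two atoms of the aldehyde carbonyl group, and C5 also holds the trifluoromethyl group. We read that among the labelled atoms O9 and C5 have become more negative on the way to the transition state, by 0.13 e and 0.12 e, more than any other. C8 is the ring carbon between the methylene group and C6. Here on the way to the transition state C8 has become more positive by 0.15 e: the largest such shift among the labelled atoms. For the chlorinated ring taken whole, partner A as a whole bears a net charge of +0.31 e at the transition state: it has given up that much negative charge to the other partner.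

Reactant end of the path, transition state, product end: in that order, the sum of the Wiberg orders of the changing bonds that end at one atom: O9 (C8-O9 and C5-O9): 1.95, 1.74, 1.88, the transition state's the lowest of the three; C5 (C3-C5 and C5-O9): 1.96, 1.94, 1.92, all three within 0.10 of each other; C8 (C8-O9 and C6-C8): 1.75, 1.70, 1.89, the transition state's neither the lowest nor the highest of the three by as much as 0.10.

For the climb to the saddle point where C3-C5 and C8-O9 close, the computation gives a barrier of 14.4 kcal/mol in electronic energy above the separated molecules at ωB97M-V/def2-TZVP//B3LYP-D3(BJ)/def2-SVP in the gas phase.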